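In `N#[C:3][NH:2]C/[CH:5]=[N:7]/O>>N#[C:3][N:7](O)[CH:5]1C[NH:2]1`, the cyano carbon C3 sits on N2, which also bears a hydrogen and a methylene group, and that methylene group links N2 to C5. The bonds that change in this step: two carbon-nitrogen bonds form, a carbon-nitrogen bond breaks and a carbon-nitrogen double bond becomes a single bond; the members of its class, steps that start from one molecule, drawn from a public data set and recomputed here, share this pattern. The sorting looks at the changing bonds and at which of them share an atom, at nothing beyond in the molecule; the members hold up to 10 non-hydrogen atoms. The reactant `N#[C:3][NH:2]C/[CH:5]=[N:7]/O` is an open-chain molecule with a cyanamide at one end and an aldoxime at the other. At the aldoxime end, C5 carries one hydrogen and the methylene group and is double-bonded to N7, whose remaining substituent is a hydroxyl group. Among the labelled atoms, N2-C3 breaks and N7-C3 is the new bond to the cyano carbon. N2-C5 is the new bond that joins the two ends of the methylene bridge, and C5-N7 drops to a single bond. At the saddle point, N2, C3, N7 and C5 make up a ring of four atoms. The product `N#[C:3][N:7](O)[CH:5]1C[NH:2]1` is an aziridine, whose ring of three atoms holds N2, C5 and the methylene carbon. In it, N2 bears a hydrogen and its two ring bonds, C5 bears a hydrogen and N7 beside its two ring bonds, and N7 bears C5, the cyano carbon and the hydroxyl group. The two barriers told here count from the minimum at the reactant end of the path; in this class one molecule passes through the saddle point; all at B3LYP-D3(BJ)/def2-SVP in the gas phase, the geometries and harmonic frequencies too. A barrier with zero-point energy is the electronic barrier plus the change in the energy that vibrations retain at absolute zero. This step's barrier: 84.6 kcal/mol in electronic energy, 82.7 kcal/mol with zero-point energy; the correction is -1.9 kcal/mol. Counted over 97 of the class's steps, the correction has a median of -1.9 kcal/mol; the middle four fifths reach from -3.4 kcal/mol to -1.0 kcal/mol; the step told here lies inside that range. On a further step of the class take 1.9 kcal/mol off the electronic barrier and keep a margin of 1.5 kcal/mol: that held in at least four of five counted steps. On this step the rule predicts 82.7 kcal/mol, the calculation finds 82.7 kcal/mol, 0.0 kcal/mol away, inside the margin.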